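Let us begin with what stands on the board: `N#C[C:5]#[C:9][CH2:8][B:7]1OCCO1.FC(F)(F)[CH:1]=[O:2]>>N#C[C:5](=[C:9]=[CH2:8])[C@H:1](C(F)(F)F)[O:2][B:7]1OCCO1`. On the left, C5 carries the cyano group and is joined by a triple bond to C9. C9 is attached to the methylene carbon C8, and C8 bears the boron atom B7, which sits in a five-membered ring with two oxygens. On the other molecule, C1 carries the trifluoromethyl group and one hydrogen and is double-bonded to O2. To keep the two molecules apart, partner A is `N#C[C:5]#[C:9][CH2:8][B:7]1OCCO1`, which bears C5, B7, C8 and C9, and partner B is `[O:2]=[CH:1]C(F)(F)F`, which bears C1 and O2. As drawn, from left to right, this step is a propargylboration of an aldehyde, in which the far end of the triple bond takes the carbonyl carbon over a ring of six.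

Now we compare the two sides of the arrow. C5-C1 forms, B7-O2 forms and C8-B7 breaks. Along the chain, C5-C9 drops from a triple to a double bond, C9-C8 rises to a double bond, and O2-C1 drops to a single bond. Several questions are open for us here. How long are the three reacting bonds at the saddle point? Which of them has come furthest? Does the loss at boron go with the new carbon-carbon bond?

The optimised saddle point has C5-C1 at 2.30 Å and B7-O2 at 1.59 Å and C8-B7 at 1.75 Å at the transition state. For the next step, by bond order is meant the Wiberg bond order in the IAO basis, by charge the IAO charge, at B3LYP-D3(BJ)/def2-SVP. Taking the bonds in turn, C5-C1 has covered 25% of the way to its product bond order at the transition state, B7-O2 has covered 59% of the way to its product bond order and C8-B7 has covered 29% of the way to its product bond order. On our third question, along the path C8-B7 and C5-C1 change together. Where on the path are we standing? This is an early transition state, and the path has a single stage.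

What happens to the charge on the carbonyl carbon? We find C1 with a charge of 0.23 e at the reactant end of the path and C1 with a charge of 0.18 e at the transition state. And on its new neighbour? Here we find C5 with a charge of -0.12 e at the reactant end of the path and C5 with a charge of -0.14 e at the transition state.

Next we turn to energies. What follows is electronic energy at ωB97M-V/def2-TZVP on geometries from B3LYP-D3(BJ)/def2-SVP in the gas phase, with each barrier counted from the complex of the two partners, wherever nothing else is named. What does it cost to bend each partner into shape? The electronic distortion energy of partner A at B3LYP-D3(BJ)/def2-SVP in the gas phase, 33.9 kcal/mol, is larger than that of partner B, 8.7 kcal/mol. How high is the climb over the saddle point? The calculation gives a 20.8 kcal/mol barrier at ωB97M-V/def2-TZVP//B3LYP-D3(BJ)/def2-SVP in the gas phase, in electronic energy, above the complex of the two partners. Where does the step end? It comes out with a reaction energy of -34.6 kcal/mol at ωB97M-V/def2-TZVP//B3LYP-D3(BJ)/def2-SVP in the gas phase, in electronic energy, between the minima at the two ends of the path.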